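`C=CC[N:6]=[N+:3]=[N-:4].C[C:2]#[C:8]Br`

Three substituents sit next to the reacting atoms: an allyl group on one azide nitrogen, and a methyl group and a bromine on the two alkyne carbons. In the azide, N6 bears the allyl group and is joined through the central nitrogen N3 to the terminal nitrogen N4. As drawn, N3 carries the formal positive charge and N4 the formal negative charge. In the alkyne, the triple bond C8-C2 has the bromine on C8 and the methyl group on C2, so the two alkyne carbons are distinct as drawn. The step as drawn is `C=CC[N:6]=[N+:3]=[N-:4].C[C:2]#[C:8]Br>>C=CC[n:6]1[n:3][n:4][c:2](C)[c:8]1Br`. Reading across the arrow, two bonds form, N6-C8 and N4-C2. The product is a five-membered triazole ring, with the three nitrogens in an unbroken row and the two former alkyne carbons closing the ring. The drawn product also fixes the orientation: the bromine-bearing C8 is bonded to the nitrogen that carries the allyl group, and the methyl-bearing C2 is bonded to N4. This discussion concerns that one orientation alone. Every atom of both partners is found in the product, and the carbon-bromine bond is drawn intact. The alkene of the allyl group is likewise drawn unchanged, so the cycloaddition engages only the triple bond of the alkyne. At the saddle point the reacting atoms N6, N3, N4, C2 and C8 form a ring of five atoms. What remains is the height of that saddle point.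

Energies are electronic, at B3LYP-D3(BJ)/def2-SVP; the barrier is counted from the complex of the two partners; each number in a solvent rests on single points at the gas-phase geometries and is set against the gas phase; 0.5 kcal/mol or less counts as about the same. The calculation gives a barrier of 19.5 kcal/mol in the gas phase. N3 stays bonded to both N6 and N4 in every structure drawn. Acetonitrile raises the barrier by 0.9 kcal/mol in the conductor-like model and raises it by 0.2 kcal/mol in SMD: the second counts as about the same as in the gas phase. The methylene of the allyl group stays bonded to N6 on both sides of the arrow. Toluene raises the barrier by 0.5 kcal/mol in the conductor-like model and lowers it by 0.2 kcal/mol in SMD: both count as about the same as in the gas phase. C8-C2, a triple bond in the alkyne, is a ring bond in the drawn product. Acetonitrile and toluene leave the barrier about where the other does, 0.4 kcal/mol apart, both in the conductor-like model. By charge is meant the IAO charge. The labelled atoms are the azide nitrogens N6, N3 and N4 and the alkyne carbons C2 and C8; at them N6-C8 and N4-C2 form, while N6-N3, N3-N4 and C8-C2 remain bonds of reduced order. At the transition state the labelled atoms bear 0.25 e less charge, signs aside, than at the reactant end of the path. Take 100 steps computed alike whose labelled atoms bear over 0.10 e less charge, signs aside, at the transition state: acetonitrile in the conductor-like model lowers the barrier in 31 of them, leaves it about the same in 36 and raises it in 33; this step is among the 33 with the higher barrier; in SMD acetonitrile leaves this step's barrier about the same.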